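`CC(=O)c1cccc([C:2]#[N+:3][S-:9])c1.Cl[C:1]#[CH:4]`

On one side of the reaction, C2 carries an aromatic ring with an acetyl group in the meta position. C2 is joined by a triple bond to N3, which bears a formal positive charge and holds the terminal S9 with its formal negative charge. On the other side stands a terminal alkyne, where C1 carries chlorine and C4 carries hydrogen. The reaction as drawn is `CC(=O)c1cccc([C:2]#[N+:3][S-:9])c1.Cl[C:1]#[CH:4]>>CC(=O)c1cccc(-[c:2]2[n:3][s:9][cH:4][c:1]2Cl)c1`. The step drawn here, read from left to right, is a 1,3-dipolar cycloaddition of a nitrile sulfide to an alkyne. Two bonds form, C2-C1 and S9-C4. The product holds a five-membered ring.

From these structures the forecaster reasoned that a fragile, high-energy dipole would react readily. The meta acetyl group should pull electron density out of the dipole, and that pull should ease the addition by a small amount. Chlorine at C1 was thought to cost little. The forecaster concluded that the climb would be easy. The forecaster also reasoned that the step would run strongly downhill, because a fragile dipole and an electron-poor alkyne would become an aromatic ring with two strong new sigma bonds.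

The next question is what the climb to the saddle point costs. What follows is electronic energy at ωB97M-V/def2-TZVP on geometries from B3LYP-D3(BJ)/def2-SVP in the gas phase wherever nothing else is named, with each barrier counted from the separated molecules. The climb comes to a barrier of 11.8 kcal/mol in electronic energy above the separated molecules at ωB97M-V/def2-TZVP//B3LYP-D3(BJ)/def2-SVP in the gas phase. The blind forecast of 11.0 kcal/mol for the barrier in electronic energy above the separated molecules at ωB97M-V/def2-TZVP//B3LYP-D3(BJ)/def2-SVP in the gas phase lies 0.8 kcal/mol under the calculated value and counts as a hit.

Another zero is available for the same saddle point. The minimum at the reactant end of the path is a starting point of its own. From there the climb comes to a barrier of 18.2 kcal/mol in electronic energy above the complex of the two partners at ωB97M-V/def2-TZVP//B3LYP-D3(BJ)/def2-SVP in the gas phase. The distance between the two zeros can also be read at the level of the geometries. Counted from the complex of the two partners the barrier in electronic energy at B3LYP-D3(BJ)/def2-SVP in the gas phase is 8.4 kcal/mol higher than counted from the separated molecules. One caution: in a basis of this size each partner borrows the other's basis functions once the two are close, which lowers the complex and the transition state by a few kcal/mol against the separated molecules (basis-set superposition).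

The geometries stay fixed while the energy method changes. On the geometries optimised at B3LYP-D3(BJ)/def2-SVP, the saddle point's and those of the minima on both sides, the barrier in electronic energy above the separated molecules in the gas phase comes to 7.7 kcal/mol at B3LYP-D3(BJ)/def2-SVP, 12.4 kcal/mol at M06-2X/6-31G(d), 11.8 kcal/mol at ωB97X-D/def2-SVP, 14.5 kcal/mol at ωB97X-D/def2-TZVP and 11.8 kcal/mol at ωB97M-V/def2-TZVP. Each of these methods can then be set against the one that supplied the geometries. Going from B3LYP-D3(BJ)/def2-SVP to M06-2X/6-31G(d)//B3LYP-D3(BJ)/def2-SVP, in electronic energy in the gas phase, raises the barrier, counted from the separated molecules, by 4.8 kcal/mol. Likewise, going from B3LYP-D3(BJ)/def2-SVP to ωB97X-D/def2-SVP//B3LYP-D3(BJ)/def2-SVP, in electronic energy in the gas phase, raises the barrier, counted from the separated molecules, by 4.1 kcal/mol. In the same comparison, going from B3LYP-D3(BJ)/def2-SVP to ωB97X-D/def2-TZVP//B3LYP-D3(BJ)/def2-SVP, in electronic energy in the gas phase, raises the barrier, counted from the separated molecules, by 6.8 kcal/mol.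

The surrounding medium is the last change to the setting. Going from the gas phase to a conductor-like polarizable continuum model of acetonitrile at B3LYP-D3(BJ)/def2-SVP, in electronic energy, raises the barrier, counted from the separated molecules, by 2.5 kcal/mol, and going from the gas phase to the SMD (solvation model based on density) continuum model of acetonitrile at B3LYP-D3(BJ)/def2-SVP, in electronic energy, raises the barrier, counted from the separated molecules, by 2.4 kcal/mol. For the second medium, going from the gas phase to a conductor-like polarizable continuum model of toluene at B3LYP-D3(BJ)/def2-SVP, in electronic energy, raises the barrier, counted from the separated molecules, by 1.3 kcal/mol, and going from the gas phase to the SMD (solvation model based on density) continuum model of toluene at B3LYP-D3(BJ)/def2-SVP, in electronic energy, raises the barrier, counted from the separated molecules, by 1.8 kcal/mol.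

The step ends in the ring. The path has a reaction energy of -85.2 kcal/mol in electronic energy between the minima at the two ends of the path at ωB97M-V/def2-TZVP//B3LYP-D3(BJ)/def2-SVP in the gas phase. It also has a reaction energy of -76.5 kcal/mol in electronic energy between the minima at the two ends of the path at B3LYP-D3(BJ)/def2-SVP in the gas phase. The step has a reaction energy of -91.6 kcal/mol in electronic energy between the separate, relaxed molecules of the two sides at ωB97M-V/def2-TZVP//B3LYP-D3(BJ)/def2-SVP in the gas phase. The blind forecast of -68.0 kcal/mol for the reaction energy in electronic energy between the separate, relaxed molecules of the two sides at ωB97M-V/def2-TZVP//B3LYP-D3(BJ)/def2-SVP in the gas phase lies 23.6 kcal/mol over the calculated value.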